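What has to happen to the bonds when `C/[C:2](=[CH:7]/[C:3](c1ccncc1)=[O:5])[O:1][SiH:6](C)C>>C[C:2](/[CH:7]=[C:3](/c1ccncc1)[O:5][SiH:6](C)C)=[O:1]` is read from left to right?

The bond O5-Si6 forms and the bond O1-Si6 breaks, and those are the two drawn bonds to keep your eye on. The step drawn here, read from left to right, is a 1,5-shift of a silyl group between the two oxygens of a silyl enol ether of a 1,3-dicarbonyl compound.

Let us go through the left-hand molecule slowly. C2 carries a methyl group and O1, and it has a double bond to C7. C7 bears one hydrogen and is joined to C3. C3 is a ketone carbon: it holds O5 by a double bond and also carries a pyridine ring, attached through the ring carbon opposite the nitrogen. Si6 sits on O1 and carries one hydrogen and two methyl groups. The drawing places O1 and C3 on the same side of the C2-C7 double bond. The chain between the two oxygens runs O1, C2, C7, C3, O5.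

Now read along that chain in the right-hand molecule, where Si6 sits on O5. C2-O1 rises to a double bond, and C2 becomes the carbonyl carbon of a methyl ketone. C7-C2 drops to a single bond. C3-C7 rises to a double bond. O5-C3 drops to a single bond, and C3 becomes the enol ether carbon. In this drawing, C2 and O5 stand on the same side of the C3-C7 double bond.

The geometries are those optimised in the gas phase, and a solvent model enters by single-point energies on them; every barrier here is an electronic energy at B3LYP-D3(BJ)/def2-SVP; barriers are heights above the reactant at its lowest located minimum. This step has a barrier of 6.0 kcal/mol in a conductor-like polarizable continuum model of acetonitrile and one of 5.7 kcal/mol in the SMD (solvation model based on density) continuum model of acetonitrile, a shift of -0.3 kcal/mol with the change of model. Looking at all 171 counted steps of this class, eight of ten shifts lie from -0.3 kcal/mol to -0.2 kcal/mol, around a median of -0.2 kcal/mol; this step, itself counted, lies at the lower edge of that span. For a further step that belongs to this class, the barrier in the conductor-like model of acetonitrile less 0.2 kcal/mol serves as the estimate of the one in the SMD model of acetonitrile, in most cases within 0.1 kcal/mol, the span's greatest distance from the median; the margin speaks of the shift alone and leaves open whether either model is right. This step's barrier by the rule is 6.0 kcal/mol less 0.2 kcal/mol, which is 5.8 kcal/mol, beside 5.7 kcal/mol computed in the SMD model of acetonitrile; the gap, 0.1 kcal/mol, lies inside the margin; without the 0.2 kcal/mol of the rule the gap is 0.3 kcal/mol.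

How often such an estimate holds was counted on some computed cases of the class; for further cases it may hold less often.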